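`C[CH:6]=[C:8]=O.CC(C)(C)OC[CH:9]=[O:7]>>CC(C)(C)OC[C@@H:9]1[C@@H:6](C)[C:8](=O)[O:7]1`

`O=[C:8]=[CH:6]F.CC(C)(C)OC[CH:9]=[O:7]>>CC(C)(C)OC[C@H:9]1[C@H:6](F)[C:8](=O)[O:7]1`

The two reactions shown share their class: either one, taken from left to right as drawn, is a [2+2] cycloaddition of a ketene with a carbonyl compound to a beta-lactone.

One thing separates the two drawings: the methyl member carries a methyl group on C6, and the fluoro member carries a fluoro group there. As a synthetic chemist, I start with the left-hand side, which holds two molecules in each member: a ketene and the same aldehyde. In the ketene, C6 is double-bonded to C8, and C8 also carries a doubly bonded oxygen. In the aldehyde, C9 is double-bonded to O7, and C9 bears a tert-butoxymethyl chain. The right-hand side holds one molecule in each member, a beta-lactone built on a four-membered ring of three carbons and one oxygen. In both members, the right-hand side has two bonds that the left-hand side lacks: C6-C9 and C8-O7. These two new bonds close the ring. C6-C8 drops to a single bond, and C9-O7 drops to a single bond as well. Neither pair of atoms is parted, so no link between atoms is lost outright. The changed group stands directly on C6, one of the atoms whose bonds change, on both sides of the reaction. On the left, C8 is the neighbouring reacting atom; on the right, C6 is a ring carbon bonded to both C8 and C9, and O7 is one atom further off.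

What is compared throughout is the electronic reaction energy at B3LYP-D3(BJ)/def2-SVP; two reaction energies within 1.0 kcal/mol of each other are too close to call; otherwise the more negative one is named as the lower; the same structures, those optimised in the gas phase, are used in both media; one definition serves both members: right-hand side less left-hand side, taken between the separate, relaxed molecules of the two sides.

The methyl member has a reaction energy of -36.0 kcal/mol in the gas phase, the fluoro member one of -47.6 kcal/mol; the fluoro member's reaction energy is the lower of the two, by 11.6 kcal/mol.

Taken in a conductor-like polarizable continuum model of acetonitrile, the reaction energy is -36.0 kcal/mol in the methyl member's case and -47.3 kcal/mol in the fluoro member's; the fluoro member's reaction energy is the lower of the two, by 11.3 kcal/mol.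

On paper, the fluoro member's reaction forwards and the methyl member's backwards add up to an exchange, whose energy is the fluoro member's reaction energy less the methyl member's.

The step from the gas phase to the conductor-like model of acetonitrile changes the reaction energy of the methyl member by 0.0 kcal/mol and that of the fluoro member by +0.3 kcal/mol; the difference reads -11.6 kcal/mol in the gas phase and -11.3 kcal/mol in the conductor-like model of acetonitrile and so changes by 0.3 kcal/mol.

The count for this class covers 461 pairs built from 357 reactions: by size, reaction energies shift by 0.5 kcal/mol in the median and differences change by 0.3 kcal/mol; eight in ten differences change by no more than 0.8 kcal/mol; ranking is possible in the gas phase for 393 pairs: in the conductor-like model of acetonitrile the ranking comes out the same in 383, opposite in none, too close to call in 10; this pair is part of that count.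

For one more pair from the class, no correction is applied: the difference in the gas phase is taken over in the conductor-like model of acetonitrile, and eight times out of ten that misses by 0.8 kcal/mol or less; of the 393 ranked pairs the ranking survives in 383; the 0.3 kcal/mol of a difference compares with 0.5 kcal/mol for a reaction energy on its own: larger, though not double; agreement between the two settings is counted; the accuracy of the continuum model is a separate matter.

The rule, applied to this pair, misses by 0.3 kcal/mol, within the 0.8 kcal/mol allowed; the fluoro member stays the lower member, in the gas phase and in the conductor-like model of acetonitrile.

How often such an estimate holds was counted on some computed cases of the class; for further cases it may hold less often.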